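Start from the drawing: `C/[N+:5]([O-:3])=[CH:7]/c1cccc(Cl)c1.OC[C:1]#[CH:6]>>C[N:5]1[O:3][CH:6]=[C:1](CO)[C@H:7]1c1cccc(Cl)c1`. C7 carries one hydrogen and the meta-chlorophenyl ring, and it is double-bonded to N5. N5 has the positive formal charge and carries a methyl group as well as O3, which has the negative one. On the other partner the triple bond joins C1 and C6. C6 is the terminal carbon with its hydrogen, and C1 carries the hydroxymethyl group. Two bonds form, C7-C1 and O3-C6. C7-N5 drops to a single bond, and the triple bond between C1 and C6 ends up as the ring double bond of the product. That product ring has five atoms: N5, O3, C6, C1 and C7.

As drawn, from left to right, this step is a 1,3-dipolar cycloaddition of a nitrone to an alkyne.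

What would the structures lead one to expect? The forecaster judged that the alkyne would be a poorer partner than an electron-poor alkene, because the hydroxymethyl group would be neither strongly withdrawing nor donating. It reasoned that there would be little charge-transfer help. The forecaster thought that the aryl group on C7 would help the orbital interaction slightly and would also stabilise the reactant. For the reaction energy, the forecaster reasoned that the step would trade the weak alkyne pi bond and the nitrone pi system for two sigma bonds. It expected the release to exceed that of the matching alkene case. The forecaster thought that lost conjugation at the aryl group would trim the gain a little.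

Now to the climb itself. The level is ωB97M-V/def2-TZVP//B3LYP-D3(BJ)/def2-SVP in the gas phase, the energies are given in electronic energy and a barrier is counted from the separated molecules, unless something else is named. The calculation gives a 14.3 kcal/mol barrier in electronic energy above the separated molecules at ωB97M-V/def2-TZVP//B3LYP-D3(BJ)/def2-SVP in the gas phase. The blind forecast of 17.0 kcal/mol for the barrier in electronic energy above the separated molecules at ωB97M-V/def2-TZVP//B3LYP-D3(BJ)/def2-SVP in the gas phase proved 2.7 kcal/mol too high.

The separated molecules are one zero, and the complex of the two partners is another. From that complex the same saddle point carries a 19.8 kcal/mol barrier in electronic energy above the complex of the two partners at ωB97M-V/def2-TZVP//B3LYP-D3(BJ)/def2-SVP in the gas phase. How far apart do the two zeros lie? Counted from the complex of the two partners the barrier in electronic energy at B3LYP-D3(BJ)/def2-SVP in the gas phase is 6.9 kcal/mol higher than counted from the separated molecules. Keep basis-set superposition in mind: with a double-zeta basis, partners that sit close use each other's basis functions, so the complex and the saddle point both come out a few kcal/mol too low relative to the separated molecules.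

Next question: what does the method do to the same saddle point? On the geometries optimised at B3LYP-D3(BJ)/def2-SVP, the saddle point's and those of the minima on both sides, the barrier in electronic energy above the separated molecules in the gas phase comes to 10.1 kcal/mol at B3LYP-D3(BJ)/def2-SVP, 15.0 kcal/mol at B3LYP-D3(BJ)/def2-TZVP, 16.1 kcal/mol at M06-2X/def2-TZVP, 12.2 kcal/mol at ωB97X-D/def2-SVP and 14.3 kcal/mol at ωB97M-V/def2-TZVP. Each shift in turn: set against B3LYP-D3(BJ)/def2-SVP, B3LYP-D3(BJ)/def2-TZVP//B3LYP-D3(BJ)/def2-SVP raises the barrier, counted from the separated molecules, by 4.9 kcal/mol; both barriers are in electronic energy in the gas phase. For the next method, set against B3LYP-D3(BJ)/def2-SVP, M06-2X/def2-TZVP//B3LYP-D3(BJ)/def2-SVP raises the barrier, counted from the separated molecules, by 6.0 kcal/mol; both barriers are in electronic energy in the gas phase. Last of the three, set against B3LYP-D3(BJ)/def2-SVP, ωB97X-D/def2-SVP//B3LYP-D3(BJ)/def2-SVP raises the barrier, counted from the separated molecules, by 2.1 kcal/mol; both barriers are in electronic energy in the gas phase.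

Where does the step lead? The step has a reaction energy that comes to -47.9 kcal/mol in electronic energy between the separate, relaxed molecules of the two sides at ωB97M-V/def2-TZVP//B3LYP-D3(BJ)/def2-SVP in the gas phase. The blind forecast of -40.0 kcal/mol for the reaction energy in electronic energy between the separate, relaxed molecules of the two sides at ωB97M-V/def2-TZVP//B3LYP-D3(BJ)/def2-SVP in the gas phase proved 7.9 kcal/mol too high. The path shows a reaction energy that comes to -41.6 kcal/mol in electronic energy between the minima at the two ends of the path at ωB97M-V/def2-TZVP//B3LYP-D3(BJ)/def2-SVP in the gas phase. The same path also shows a reaction energy that comes to -38.5 kcal/mol in electronic energy between the minima at the two ends of the path at B3LYP-D3(BJ)/def2-SVP in the gas phase.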